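`C[C@:5](Oc1ccccc1)([CH2:8][CH:1]=[CH2:9])[CH:4]=[CH2:6]`

Look first at C5 in the drawing. It carries a methyl group and a phenoxy group, so an oxygen sits directly on a reacting atom. Its other two bonds go to C4, the inner carbon of a vinyl group that ends in C6, and to C8, a methylene joined to C1, which ends in C9. You will notice that C6 and C9 are the two methylene ends. The reaction as drawn runs `C[C@:5](Oc1ccccc1)([CH2:8][CH:1]=[CH2:9])[CH:4]=[CH2:6]>>C/[C:5](Oc1ccccc1)=[CH:4]\[CH2:6][CH2:9][CH:1]=[CH2:8]`. As drawn, from left to right, this step is a Cope rearrangement.

What changes? You can read it off the two sides: C9-C6 forms and C8-C5 breaks. C1-C8 rises to a double bond and C5-C4 rises to a double bond, while C9-C1 drops to a single bond and C4-C6 drops to a single bond. The phenoxy group ends up on a carbon of a double bond.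

What would you expect from these structures alone? The forecaster reasoned that the oxygen lone pair should support C5 as C8-C5 stretches. It expected this to bring the barrier down. It reasoned that the breaking of C8-C5 would run ahead of the forming of C9-C6. The forecaster judged the product to be the more stable side, so the transition state should sit early on the path. It expected the path to run in one stage, through a single saddle.

Now to the calculation. At the transition state the reacting atoms form a ring of six atoms, and its shape is a chair. The setting, unless another is named: electronic energy, B3LYP-D3(BJ)/def2-SVP, the gas phase, with a barrier measured from the minimum at the reactant end of the path. By bond order is meant the Wiberg bond order in the IAO basis, by charge the IAO charge.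

Start with the two bonds drawn as forming and breaking, C9-C6 and C8-C5. 2% of the way along the stretch of the path in which the bonds change, the electronic energy at B3LYP-D3(BJ)/def2-SVP in the gas phase lies 10.7 kcal/mol above the minimum at the reactant end of the path; C9-C6 measures 2.57 Å (bond order 0.06), C8-C5 measures 1.62 Å (0.90).

Where does the transition state lie? The transition state comes at 49% of the stretch of the path in which the bonds change. The blind forecast that the transition state would be early does not hold: the two forming and breaking bonds have made 48% of their change in bond order at the transition state, on average: by that measure (under 40% early, over 60% late) it is central; where it lies on the way, in per cent of the stretch, is another measure.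

Do C8-C5 and C9-C6 change together or one after the other? C8-C5 is half changed at 48% of the stretch of the path in which the bonds change, and C9-C6 is half changed at 53% of that stretch. The blind forecast that C8-C5 would change before C9-C6 along the path stays open: the calculation does not settle it.

How high is the climb? A first answer from the calculation is a barrier of 36.4 kcal/mol above the minimum at the reactant end of the path, in electronic energy at ωB97M-V/def2-TZVP//B3LYP-D3(BJ)/def2-SVP in the gas phase. The path's own answer is a barrier of 29.9 kcal/mol above the minimum at the reactant end of the path, in electronic energy at B3LYP-D3(BJ)/def2-SVP in the gas phase. The blind forecast of 27.0 kcal/mol for the barrier in electronic energy above the minimum at the reactant end of the path at B3LYP-D3(BJ)/def2-SVP in the gas phase turned out 2.9 kcal/mol too low.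

On the form of the path, the blind forecast that the path would run in one stage holds: the path runs in one stage.

Now go over the top and look again at C9-C6 and C8-C5. 76% of the way along the stretch of the path in which the bonds change, the electronic energy at B3LYP-D3(BJ)/def2-SVP in the gas phase lies 20.6 kcal/mol above the minimum at the reactant end of the path; C9-C6 measures 1.83 Å (bond order 0.79), C8-C5 measures 2.32 Å (0.16).

From the point at 76% of that stretch the energy has 25.8 kcal/mol yet to fall to the minimum at the product end of the path. The calculation gives a reaction energy that comes to -5.2 kcal/mol between the minima at the two ends of the path, in electronic energy at B3LYP-D3(BJ)/def2-SVP in the gas phase.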